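On seeing the structures, the forecaster thought of a cycloaddition in which a three-atom unit adds across a carbon-carbon double bond. The structures themselves say this much: partner A is `[O-:7][N+:8]#[C:2]Cl`, which bears C2, O7 and N8, and partner B is `O=C1CCC[CH:1]=[C:9]1Cl`, which bears C1 and C9. Two new bonds are drawn in the product, C2-C1 forms and O7-C9 forms, and they close a five-membered ring that contains nitrogen and oxygen and shares one edge with the six-membered ring of the ketone. C1 carries a hydrogen, whereas C9 carries a chlorine and sits next to the carbonyl carbon. C2 carries a chlorine of its own.

The forecaster mistook C2 for the nucleophilic end of the three-atom unit and O7 for its electrophilic end, whereas in a nitrile oxide such as this the oxygen is the nucleophilic end and the carbon the electrophilic one. It reasoned that C1 should be the electron-poor carbon of the double bond, and that C9 should be the more electron-rich one. The carbon-carbon contact was therefore expected to be the shorter of the two at the saddle point, and the carbon-oxygen contact was expected to be noticeably longer. The forecaster argued that C9 would end up with four substituents other than hydrogen, so that its bonding should be delayed. The forecaster judged that the chlorine on C2 would do little to impede the other contact. For the barrier, the forecaster assumed a reactive three-atom unit and an activated alkene, but it thought that the chlorine on the alkene, the quaternary centre and the ring would add some cost. The forecaster concluded that the energy released in turning two pi bonds into two sigma bonds should place the saddle point early, with long forming bonds.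

The geometry comes before the energies. At the optimised saddle point the reacting atoms form a ring of five atoms, and the carbon-carbon contact in it shows a C2-C1 distance of 2.19 Å at the transition state. The forecast of 2.15 Å for C2-C1 was 0.04 Å too short, which counts as a hit. The path ends with a C2-C1 distance of 1.51 Å at the product end of the path. The second contact, between oxygen and the chlorinated carbon, shows an O7-C9 distance of 2.55 Å at the transition state. For this length, the forecast of 2.40 Å for O7-C9 was 0.15 Å too short, which counts as a hit. In the finished ring the same pair of atoms has an O7-C9 distance of 1.42 Å at the product end of the path.

The next question is what the approach costs each molecule. For the convention of the energies: unless something else is named, an energy here is an electronic energy at ωB97M-V/def2-TZVP on geometries from B3LYP-D3(BJ)/def2-SVP in the gas phase, and a barrier is counted from the separated molecules. Bending and stretching the two molecules into their saddle-point shapes requires an electronic distortion energy of partner A of 13.0 kcal/mol at B3LYP-D3(BJ)/def2-SVP in the gas phase and an electronic distortion energy of partner B of 3.8 kcal/mol at B3LYP-D3(BJ)/def2-SVP in the gas phase. Against this cost stands an electronic interaction energy of -14.2 kcal/mol between the two distorted partners at the transition state at B3LYP-D3(BJ)/def2-SVP in the gas phase. On the geometry level itself the calculation finds a barrier in electronic energy above the separated molecules at B3LYP-D3(BJ)/def2-SVP in the gas phase that comes to 2.7 kcal/mol. The reaction as a whole has a reaction energy in electronic energy between the separate, relaxed molecules of the two sides at ωB97M-V/def2-TZVP//B3LYP-D3(BJ)/def2-SVP in the gas phase that comes to -56.7 kcal/mol. The climb to the saddle point is a barrier in electronic energy above the separated molecules at ωB97M-V/def2-TZVP//B3LYP-D3(BJ)/def2-SVP in the gas phase that comes to 8.7 kcal/mol. On the height of that climb, the blind forecast of 13.0 kcal/mol for the barrier in electronic energy above the separated molecules at ωB97M-V/def2-TZVP//B3LYP-D3(BJ)/def2-SVP in the gas phase was 4.3 kcal/mol too high.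

What remains is how far the bonding has changed at the saddle point. Here charges are IAO charges and bond orders are Wiberg bond orders in the IAO basis, at B3LYP-D3(BJ)/def2-SVP. For the carbon-carbon contact, C2-C1 has covered 29% of the way to its product bond order at the transition state; for the carbon-oxygen contact, O7-C9 has covered 14% of the way to its product bond order. The bonds inside the two molecules show a C2-N8 bond order of 2.04, a C1-C9 bond order of 1.55 and an O7-N8 bond order of 1.44. In the computed bond orders, on average the two forming bonds stand at 21% of their change in bond order. As to the position of the saddle point on the path, the blind forecast that the transition state would be early holds: the saddle point is early.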